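`CC[C@@H]1[C@@H](C=O)[C@H:6]2[N:3]=[N:8][C@:2]1(C)[N:9]=[N:4]2>>CC[C@@H]1[C@@H](C=O)[CH:6]=[N:3][N:8]=[C:2]1C.[N:4]#[N:9]`

`C[C@:2]12[C@@H](C(F)(F)F)[C@H](C=O)[C@H:6]([N:3]=[N:8]1)[N:4]=[N:9]2>>C[C:2]1=[N:8][N:3]=[CH:6][C@@H](C=O)[C@@H]1C(F)(F)F.[N:4]#[N:9]`

Taken from left to right as drawn, each of the two reactions is a retro-Diels-Alder loss of dinitrogen from the bridged adduct of an azine and an alkene or allene.

One group separates the two structures: the ethyl member carries an ethyl group on the ring carbon where the trifluoromethyl member carries a trifluoromethyl group. On the left-hand side of each reaction stands one bridged bicyclic molecule. Its bridgehead atoms are C2, which bears a methyl group, and C6, which bears a hydrogen. Three bridges join them: one of N8 and N3, one of N9 and N4, and one of two ring carbons. On the right-hand side of each reaction stand two separate molecules: dinitrogen, made up of N4 and N9, and a monocyclic six-membered ring of C2, N8, N3, C6 and the two ring carbons.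

The bond changes are the same for both members. C2-N9 breaks and N4-C6 breaks, and the right-hand side has no bond between a new pair of atoms. C2-N8 rises to a double bond, C6-N3 rises to a double bond, N3-N8 drops to a single bond, and N4-N9 rises to a triple bond.

The changed group stands on neither C2 nor C6. On the left-hand side its ring carbon is bonded to C2, an atom whose bonds change, and a second ring carbon lies between that carbon and C6. On the right-hand side that carbon is again bonded to C2, within the six-membered ring.

Lower means further towards the negative; at 1.0 kcal/mol or less apart, two reaction energies are too close to call; structures are not part of the comparison: reactants and products are the gas-phase ones in both media; right-hand side less left-hand side, taken between the separate, relaxed molecules of the two sides: that is either member's reaction energy; only the medium changes; the reaction energies stay electronic and at B3LYP-D3(BJ)/def2-SVP.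

The ethyl member has a reaction energy of -32.7 kcal/mol in the gas phase, the trifluoromethyl member one of -34.7 kcal/mol: a difference of 2.0 kcal/mol, and the trifluoromethyl member lies lower.

In a conductor-like polarizable continuum model of acetonitrile the reaction energy of the ethyl member is -33.1 kcal/mol and that of the trifluoromethyl member -35.1 kcal/mol: the trifluoromethyl member is lower in reaction energy by 2.0 kcal/mol.

The difference, the trifluoromethyl member's reaction energy less the ethyl member's, is what a formal exchange would cost or give: the trifluoromethyl member's reaction forwards together with the ethyl member's backwards.

The shifts from the gas phase to the conductor-like model of acetonitrile are -0.4 kcal/mol (the ethyl member) and -0.4 kcal/mol (the trifluoromethyl member): the difference stays at -2.0 kcal/mol, the same to the tenth.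

For this class the count runs over 416 pairs, which draw on 385 reactions: this change of medium shifts a reaction energy by 2.4 kcal/mol and the difference within a pair by 0.3 kcal/mol, median sizes; in eight pairs out of ten the difference changes by at most 0.7 kcal/mol; for the 191 pairs that can be ranked in the gas phase, the ranking in the conductor-like model of acetonitrile is the same in 157, reversed in none and too close to call in 34; this pair is one of the pairs counted for the class.

In the case of one more pair from this class, carry the difference in the gas phase over unchanged; eight times out of ten the difference in the conductor-like model of acetonitrile lies within 0.7 kcal/mol of that; the ranking is kept in 157 of 191 ranked pairs; a difference changes by 0.3 kcal/mol in the median, a reaction energy on its own shifts by 2.4 kcal/mol: at least twice as much; the accuracy of the continuum model is not what these counts test.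

In this pair the difference is the same to the tenth at both settings, within the rule's 0.7 kcal/mol; the trifluoromethyl member stays the lower member, in the gas phase and in the conductor-like model of acetonitrile.

How often such an estimate holds was counted on some computed cases of the class; for further cases it may hold less often.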